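Start with what the drawing gives you: `FC(F)(F)[C:2]#[N+:4][O-:5].C1CC1[C:7]#[CH:3]>>FC(F)(F)[c:2]1[n:4][o:5][c:7](C2CC2)[cH:3]1`. On the nitrile oxide `[O-:5][N+:4]#[C:2]C(F)(F)F`, the carbon C2 carries a trifluoromethyl group; on the alkyne `[CH:3]#[C:7]C1CC1`, C3 carries a hydrogen and C7 carries a cyclopropyl ring. Which bonds must form? C2-C3 and O5-C7, and a five-membered ring closes. Now make the one change: put a methoxymethyl group on C7 in place of the cyclopropyl ring, and you have the alkyne `[CH:3]#[C:7]COC` and the product `COC[c:7]1[cH:3][c:2](C(F)(F)F)[n:4][o:5]1`. The varied group stands directly on C7, one end of the new O5-C7 bond.

What would you forecast from these structures alone? The forecaster reasoned that the trifluoromethyl group would make this dipole an electrophilic one. It argued that the reaction should then depend on how electron-rich the triple bond was and how well the alkyne could tolerate positive character at C7. It expected the bent bonds of the cyclopropyl ring to overlap with the triple bond and to stabilize any partial positive charge on C7. It reasoned that the methoxymethyl group could not conjugate with the triple bond and that its oxygen would act as a weak inductive acceptor. The forecaster concluded that the cyclopropyl alkyne would be the more reactive partner and have the lower barrier, and it guessed a definite gap between the two.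

The level is ωB97M-V/def2-TZVP//B3LYP-D3(BJ)/def2-SVP in the gas phase, the energies are given in electronic energy and a barrier is counted from the separated molecules, unless something else is named. As to the direction of the effect, the blind forecast that the cyclopropyl member would have the lower barrier does not hold: the barrier in electronic energy above the separated molecules at ωB97M-V/def2-TZVP//B3LYP-D3(BJ)/def2-SVP in the gas phase for the methoxymethyl member, 11.1 kcal/mol, is lower than that for the cyclopropyl member, 12.3 kcal/mol. The blind forecast of 1.5 kcal/mol for the gap by which the cyclopropyl member would lie below the other, both barriers taken in electronic energy above the separated molecules at ωB97M-V/def2-TZVP//B3LYP-D3(BJ)/def2-SVP in the gas phase, came out 2.7 kcal/mol too large. Between the two members, the barrier in electronic energy above the separated molecules at ωB97M-V/def2-TZVP//B3LYP-D3(BJ)/def2-SVP in the gas phase of the cyclopropyl member lies 1.2 kcal/mol above that of the methoxymethyl member.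

Now you look at each transition state. For what comes next, bond orders are Wiberg bond orders in the IAO basis and charges are IAO charges, at B3LYP-D3(BJ)/def2-SVP. Begin at C7, the atom that bears the group. What charge does it carry there? The charge on C7 at the transition state of the cyclopropyl member, 0.02 e, is more positive than that at the transition state of the methoxymethyl member, -0.01 e. Then come the two new bonds, C2-C3 and O5-C7, and the atoms around them. The two members are about the same in the share of its change in bond order that C2-C3 has made, the share of its change in bond order that O5-C7 has made, the charge on C2, the charge on O5 and the charge on C3, all at the transition state. Where along the path do the two saddle points stand? The transition state is early in both members. And where does the step end, once the ring has closed? The reaction energy in electronic energy between the separate, relaxed molecules of the two sides at ωB97M-V/def2-TZVP//B3LYP-D3(BJ)/def2-SVP in the gas phase for the methoxymethyl member, -92.6 kcal/mol, and that for the cyclopropyl member, -93.4 kcal/mol, are about the same. How do the barriers look at the level of the optimised geometries? The barrier in electronic energy above the separated molecules at B3LYP-D3(BJ)/def2-SVP in the gas phase for the methoxymethyl member, 6.5 kcal/mol, and that for the cyclopropyl member, 7.2 kcal/mol, are about the same.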